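`C[C@:7]1(C(F)F)[CH2:4][C:2](=O)[O:3]1`

Two bonds have to break, C4-C2 and C7-O3, and in the same step C4-C7 rises to a double bond and O3-C2 rises to a double bond. No bond forms between atoms that start apart: each pair that ends up doubly bonded is already joined by a single bond in the reactant. That reactant, `C[C@]1(C(F)F)CC(=O)O1`, is a four-membered ring of three carbon atoms and one oxygen atom, and one of the ring carbons carries a carbonyl oxygen, so the ring is a cyclic ester. Labelled, it is `C[C@:7]1(C(F)F)[CH2:4][C:2](=O)[O:3]1`: the ring runs from C7 to the methylene carbon C4, on to the carbonyl carbon C2, on to the ring oxygen O3 and back to C7. C7 carries no hydrogen; outside the ring it bears a methyl group and a difluoromethyl group, and with its two ring neighbours these make four different groups, so C7 is a stereocentre as drawn. Both fluorine atoms sit on the carbon of the difluoromethyl group, which also holds one hydrogen and is bonded directly to C7. C4 bears two hydrogens and no other group, and C2 bears the carbonyl oxygen and no other group. The reaction gives two molecules. One is `C=C(C)C(F)F`, labelled `C[C:7](C(F)F)=[CH2:4]`, in which C4 is the methylene end of the alkene with its two hydrogens, and C7 is the other alkene carbon. The methyl group and the difluoromethyl group both stay on C7 unchanged, and C7 now has three neighbours, so the stereocentre of the reactant is gone. The other molecule is `O=C=O`, labelled `O=[C:2]=[O:3]`: carbon dioxide, with C2 at its centre, O3 at one end and the former carbonyl oxygen at the other. The ring atoms thus divide into two pairs, C7 with C4 and C2 with O3, and no atom of a substituent leaves its carbon. For this reaction's class there is a card, counted over 30 reactions that we computed ourselves; as drawn, each is a loss of carbon dioxide from a beta-lactone ([2+2] cycloreversion to an alkene), and each has a path that joins its two ends; all of them start from a 4,4-disubstituted beta-lactone, and vary in the group on the ring carbon of the beta-lactone that bears the ring oxygen and a methyl group. Energies are electronic energies at ωB97M-V/def2-TZVP//B3LYP-D3(BJ)/def2-SVP in the gas phase; a barrier counts from the minimum at the reactant end of the path. The card's median barrier is 38.9 kcal/mol, and eight of ten of its barriers lie between 36.6 kcal/mol and 41.0 kcal/mol. With each member left out in turn, the median of the others misses its barrier by 1.5 kcal/mol on the mean and comes within two kcal/mol for 70% of them. This reaction's own estimate, made without it, is 38.9 kcal/mol. The barrier from the calculation itself is 43.2 kcal/mol. This barrier lies over the upper end of the span in which eight of ten of the card's barriers lie. At 4.3 kcal/mol too low, the estimate's miss is larger than the card's mean error of 1.5 kcal/mol. At the saddle point, C4-C2 measures 1.69 Å to 1.76 Å in eight of ten of the card's reactions, 1.73 Å by the card's estimate and 1.79 Å in the calculation; C7-O3 measures 2.18 Å to 2.29 Å in eight of ten of the card's reactions, 2.23 Å by the card's estimate and 2.14 Å in the calculation. As judged by how far its bonds have changed, the saddle point is late.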